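Notes to self on this silyl shift. Start at the reactant end of the path, with nothing changed yet: `CC(C)C[C:1]1=[CH:6][C@H:2]([SiH3:9])[CH:8]=[CH:5]1`. The ring has five carbons, in the order C1, C6, C2, C8, C5. C1 carries the branched alkyl chain, C2 carries Si9 and one hydrogen, and the double bonds are drawn at C1-C6 and C8-C5. C5 and C6 each carry one hydrogen. The whole step as drawn is `CC(C)C[C:1]1=[CH:6][C@H:2]([SiH3:9])[CH:8]=[CH:5]1>>CC(C)C[C:1]1=[CH:5][C@@H:8]([SiH3:9])[CH:2]=[CH:6]1`. On the right of the arrow Si9 stands on C8, which also keeps one hydrogen, while C2 has one hydrogen and a double bond to C6. C2 and C8 are direct neighbours in the ring, so the silyl group moves by one ring atom and stays whole, with its three hydrogens on silicon. The chain stays on C1. Reading the two drawings against each other: Si9-C8 forms and Si9-C2 breaks. C2-C6 and C5-C1 rise to double bonds, and C8-C5 and C1-C6 drop to single bonds. As drawn, from left to right, this step is a [1,5]-sigmatropic shift of a silyl group around a cyclopentadiene ring. The two sides of this step are mirror images of one molecule, which a drawing without stereo marks does not show: the step is degenerate.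

What the drawings leave open is how the path runs between them. For everything below, energies are given in electronic energy at B3LYP-D3(BJ)/def2-SVP in the gas phase and a barrier is counted from the minimum at the reactant end of the path, unless something else is named. For the bonds, by bond order is meant the Wiberg bond order in the IAO basis. The atoms to watch on the way up are Si9, C8 and C2. The point at 27% of the stretch of the path in which the bonds change has an electronic energy at B3LYP-D3(BJ)/def2-SVP in the gas phase of 8.6 kcal/mol above the minimum at the reactant end of the path, with 2.37 Å for Si9-C8 (bond order 0.16), 1.98 Å for Si9-C2 (0.71).

Where does the transition state lie? The transition state comes at 50% of the stretch of the path in which the bonds change. The path runs in one stage. How high does the path reach at that saddle point? The climb comes out as a 14.3 kcal/mol barrier above the minimum at the reactant end of the path, in electronic energy at B3LYP-D3(BJ)/def2-SVP in the gas phase. Beside it stands a 12.9 kcal/mol barrier above the minimum at the reactant end of the path, in electronic energy at ωB97M-V/def2-TZVP//B3LYP-D3(BJ)/def2-SVP in the gas phase. And how far have Si9-C8 and Si9-C2 changed in bond order at that point? At the transition state the two forming and breaking bonds stand, on average, at 50% of their change in bond order; under 40% counts as early and over 60% as late, so it is central; the per cent of the stretch measures something else, the place on the way.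

Once more the atoms to look at are Si9, C8 and C2. The point at 98% of the stretch of the path in which the bonds change has an electronic energy at B3LYP-D3(BJ)/def2-SVP in the gas phase of 2.0 kcal/mol above the minimum at the reactant end of the path, with 1.94 Å for Si9-C8 (bond order 0.78), 2.56 Å for Si9-C2 (0.07). The path goes on beyond the point at 98% of that stretch: the energy there is still 2.6 kcal/mol above the minimum at the product end of the path. The calculation finds a reaction energy of -0.6 kcal/mol between the minima at the two ends of the path, in electronic energy at B3LYP-D3(BJ)/def2-SVP in the gas phase.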